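`C[BH-:7](C)[O+:6]=[C:3](C)CC(F)F`

C3 carries a methyl group and a methylene group bonded to a difluoromethyl group, and it is joined by a double bond to O6. O6 is also bound to B7, which bears two methyl groups and H7. As drawn, B7 has a formal negative charge and O6 a formal positive charge. The reaction is `C[BH-:7](C)[O+:6]=[C:3](C)CC(F)F>>C[B:7](C)[O:6][C@@H:3](C)CC(F)F`. As drawn, from left to right, this step is a hydride shift from boron to carbon in the Lewis adduct of a borane and a carbonyl compound. H7-C3 forms and B7-H7 breaks in the same step, while C3-O6 drops to a single bond. Both formal charges are gone in the neutral product, where O6 links C3 to B7.

What should this step cost, and what should it return? The forecaster reasoned that the two fluorines should pull inductively on C3 and make it more electrophilic. It reasoned that hydride delivery should then be easier than for a plain dialkyl ketone. It argued that a boron already bound to O6 should hold the hydride in a preorganized position, so the forecaster expected no demanding reorganization. The forecaster argued that the loss of B7-H7 and of the pi bond in C3-O6 should be repaid by a strong C3-H7 bond and a strong covalent bond between B7 and O6. It reasoned that cancelling the charges should favour the product as well. The forecaster concluded that each of these changes should favour the product, so that the step should run downhill.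

For the numbers that follow, energies are given in electronic energy at ωB97M-V/def2-TZVP//B3LYP-D3(BJ)/def2-SVP in the gas phase, unless something else is named, and a barrier is counted from the reactant at its lowest located minimum. The first question is the height of the saddle point above the reactant. The calculation finds a barrier in electronic energy above the reactant at its lowest located minimum at ωB97M-V/def2-TZVP//B3LYP-D3(BJ)/def2-SVP in the gas phase that comes to 11.7 kcal/mol. The blind forecast of 11.0 kcal/mol for the barrier in electronic energy above the reactant at its lowest located minimum at ωB97M-V/def2-TZVP//B3LYP-D3(BJ)/def2-SVP in the gas phase was 0.7 kcal/mol too low, which counts as a hit.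

The same saddle point can be quoted in other kinds of energy. Zero-point energy enters first and brings a barrier in electronic energy with zero-point energy above the reactant at its lowest located minimum at ωB97M-V/def2-TZVP//B3LYP-D3(BJ)/def2-SVP in the gas phase that comes to 10.8 kcal/mol. Enthalpy brings a barrier in enthalpy above the reactant at its lowest located minimum at ωB97M-V/def2-TZVP//B3LYP-D3(BJ)/def2-SVP in the gas phase that comes to 10.5 kcal/mol. For free energy the calculation has a barrier in free energy (harmonic, 1 atm) above the reactant at its lowest located minimum at ωB97M-V/def2-TZVP//B3LYP-D3(BJ)/def2-SVP in the gas phase that comes to 11.4 kcal/mol. A treatment of the low modes gives a barrier in free energy (low modes after Grimme, 1 atm) above the reactant at its lowest located minimum at ωB97M-V/def2-TZVP//B3LYP-D3(BJ)/def2-SVP in the gas phase that comes to 11.2 kcal/mol. For dissolved species, the standard state of a free energy is a reference concentration of unit molarity, which replaces the reference pressure of a gas. The harmonic treatment at that standard state shows a barrier in free energy (harmonic, 1 M) above the reactant at its lowest located minimum at ωB97M-V/def2-TZVP//B3LYP-D3(BJ)/def2-SVP in the gas phase that comes to 11.4 kcal/mol. The low-mode treatment at that standard state shows a barrier in free energy (low modes after Grimme, 1 M) above the reactant at its lowest located minimum at ωB97M-V/def2-TZVP//B3LYP-D3(BJ)/def2-SVP in the gas phase that comes to 11.2 kcal/mol.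

The count can also start elsewhere, since the minimum at the reactant end of the path is a starting point of its own. That zero yields a barrier in electronic energy above the minimum at the reactant end of the path at ωB97M-V/def2-TZVP//B3LYP-D3(BJ)/def2-SVP in the gas phase that comes to 11.7 kcal/mol.

Where does the step lead? The path ends with a reaction energy of -42.3 kcal/mol in electronic energy between the minima at the two ends of the path at ωB97M-V/def2-TZVP//B3LYP-D3(BJ)/def2-SVP in the gas phase. The same path carries a reaction energy of -41.9 kcal/mol in electronic energy between the minima at the two ends of the path at B3LYP-D3(BJ)/def2-SVP in the gas phase. The two sides show a reaction energy of -43.7 kcal/mol in electronic energy between the separate, relaxed molecules of the two sides at ωB97M-V/def2-TZVP//B3LYP-D3(BJ)/def2-SVP in the gas phase. The blind forecast of -38.0 kcal/mol for the reaction energy in electronic energy between the separate, relaxed molecules of the two sides at ωB97M-V/def2-TZVP//B3LYP-D3(BJ)/def2-SVP in the gas phase was 5.7 kcal/mol too high.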